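`C[C:7]#[N+:2][O-:5].N#CC/[N:8]=[CH:4]/c1ccccc1>>C[C:7]1=[N:2][O:5][C@@H:4](c2ccccc2)[N:8]1CC#N`

`C[C:7]#[N+:2][O-:5].FC(F)(F)/[N:8]=[CH:4]/c1ccccc1>>C[C:7]1=[N:2][O:5][C@H:4](c2ccccc2)[N:8]1C(F)(F)F`

The two reactions drawn here belong to one class: read from left to right, each is a 1,3-dipolar cycloaddition of a nitrile oxide to an imine.

What stays the same in both: the dipole is acetonitrile oxide, with a methyl group on C7, C7 triply bonded to N2, and N2 singly bonded to O5, formal plus on N2, formal minus on O5. The other partner is in both cases an imine of benzaldehyde: C4 carries the phenyl ring and one hydrogen and is double-bonded to N8. Two bonds form, C7-N8 and O5-C4, and no bond breaks as drawn. C7-N2 drops from triple to double, and N8-C4 drops to a single bond. The formal charges on N2 and O5 are gone in the drawn products.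

Now the one thing that differs: the group on N8. In the cyanomethyl member it is a methylene carbon carrying a cyano group; in the trifluoromethyl member it is a carbon carrying three fluorines. Either way the group is bonded directly to a reacting atom, N8, the atom that gains the new bond to C7.

Products: each is a neutral five-membered ring running C7, N2, O5, C4, N8, with the methyl group still on C7 and the phenyl ring on C4, now a stereocentre drawn with one configuration. The cyanomethyl member gives the ring with cyanomethyl on N8, the trifluoromethyl member the ring with trifluoromethyl on N8.

The numbers compared are electronic energies in the gas phase; no lower barrier is named where the two lie within 1.0 kcal/mol; no structure is optimised anew for either level: the geometries are those of B3LYP-D3(BJ)/def2-SVP; the zero of both barriers is the separated molecules.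

For the cyanomethyl member the barrier at M06-2X/def2-TZVP is 12.5 kcal/mol, for the trifluoromethyl member it is 13.6 kcal/mol, a gap of 1.1 kcal/mol with the cyanomethyl member as the lower.

The cyanomethyl member's barrier stands at 9.3 kcal/mol and the trifluoromethyl member's at 10.0 kcal/mol at ωB97M-V/def2-TZVP; with 0.7 kcal/mol between the two, the barriers are too close to call.

The change from M06-2X/def2-TZVP to ωB97M-V/def2-TZVP moves the cyanomethyl member's barrier by -3.2 kcal/mol and the trifluoromethyl member's by -3.6 kcal/mol; the gap, the trifluoromethyl member's barrier less the cyanomethyl member's, goes from +1.1 kcal/mol to +0.7 kcal/mol: a move of 0.4 kcal/mol.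

For the 79 pairs counted in this class, which 66 reactions make up, the sizes of the moves have these medians: 2.6 kcal/mol for a barrier, 0.7 kcal/mol for a gap; for eight of ten gaps the move is 1.0 kcal/mol or less; counted over the 63 pairs whose gap is called at M06-2X/def2-TZVP: the same order at ωB97M-V/def2-TZVP in 55, the other order in none, too close to call in 8; this pair is among those counted.

When a further pair of the class is taken up, what the gap is at M06-2X/def2-TZVP serves as the estimate at ωB97M-V/def2-TZVP, and 1.0 kcal/mol is what eight of ten keep within; a barrier by itself moves by 2.6 kcal/mol in the median, at least twice as far as a gap (0.7 kcal/mol); none of these numbers says how accurate either level is.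

For this pair the gap's move is 0.4 kcal/mol: within the 1.0 kcal/mol of eight in ten; the cyanomethyl member has the lower barrier at M06-2X/def2-TZVP; at ωB97M-V/def2-TZVP the two are too close to call.

How often such an estimate holds was counted on some computed cases of the class; for further cases it may hold less often.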